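Which bonds have to be made and broken, named by their atom labels, in `C[C@@H:8]1[CH:6]=[C:5](Oc2ccccc2)[CH2:7][C:2](=O)[O:3]1>>C/[CH:8]=[CH:6]\[C:5](Oc1ccccc1)=[CH2:7].O=[C:2]=[O:3]`?

The step drawn here, read from left to right, is a retro-hetero-Diels-Alder loss of carbon dioxide from a 3,6-dihydro-2-pyranone to a diene.

Two bonds have to break: C7-C2 and C8-O3. C7-C5 rises to a double bond, C6-C8 rises to a double bond and O3-C2 rises to a double bond, while C5-C6 drops to a single bond.

The reactant is a six-membered ring of C2, O3, C8, C6, C5 and C7. C2 is the carbonyl carbon of the ring ester: it carries a doubly bonded oxygen outside the ring and is joined to the ring oxygen O3 and to C7. O3 links C2 to C8, which carries a methyl group and one hydrogen and is a stereocentre as drawn. C6 carries one hydrogen, C5 carries a phenoxy group, and these two carbons share the one carbon-carbon double bond of the ring. C7 lies between C5 and C2 and has two hydrogens.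

On the product side, C2 and O3 leave with the carbonyl oxygen as carbon dioxide. The other product is an open-chain diene with C7 as its terminal methylene carbon and the phenoxy group on C5. In this diene, C8 is an alkene carbon bearing one hydrogen and the methyl group, and the stereocentre of the reactant is gone. The C6-C8 double bond is drawn cis, with the methyl group and C5 on the same side.

Every barrier is taken from the reactant at its lowest located minimum; nothing was optimised in a solvent model: the gas-phase geometries are kept, and the energy in such a model is computed on them as they are; all barriers rest on electronic energies from B3LYP-D3(BJ)/def2-SVP.

From a conductor-like polarizable continuum model of acetonitrile to the SMD (solvation model based on density) continuum model of acetonitrile this step's barrier goes from 32.1 kcal/mol to 33.1 kcal/mol, and the shift is +1.0 kcal/mol.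

Across the 493 steps counted in this class, eight of ten shifts lie from +0.3 kcal/mol to +1.1 kcal/mol, around a median of +0.7 kcal/mol; this step belongs to those counted and lies within that span.

Turning to a further step of this class, the barrier in the SMD model of acetonitrile is estimated as the one in the conductor-like model of acetonitrile plus 0.7 kcal/mol; that estimate has a margin of 0.4 kcal/mol, the farthest that the span runs from its median; the margin takes up the spread of the shift: how near a continuum model comes to a real solvent is another matter; more than half of the median shift is margin here (0.4 kcal/mol of 0.7 kcal/mol): the direction carries to a further step, the size much less so.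

Carried out on this step, the rule gives 32.1 kcal/mol plus 0.7 kcal/mol, that is 32.8 kcal/mol, beside 33.1 kcal/mol computed in the SMD model of acetonitrile, and that leaves 0.3 kcal/mol, inside the margin; without the 0.7 kcal/mol of the rule the gap is 1.0 kcal/mol.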